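Five atoms make up the ring in which the bonds change at the saddle point of this step, `c1csc([C:7]#[N+:3][O-:8])c1.O=C/[CH:5]=[CH:4]/Cl>>O=C[C@@H:5]1[O:8][N:3]=[C:7](c2cccs2)[C@H:4]1Cl`: C7, N3 and O8 from the first molecule, C4 and C5 from the second. As drawn, from left to right, this step is a 1,3-dipolar cycloaddition of a nitrile oxide to an alkene. In the drawing, C7 carries the sulfur-containing ring, C5 carries the aldehyde group and C4 carries the chlorine. C7-C4 forms and O8-C5 forms, so a new ring closes through both ends of the starting pair. C4-C5 drops to a single bond, and C7-N3 is drawn triple on the left and double on the right.

Before a barrier goes into my notebook, I want to know which level it belongs to. How high is the climb to this saddle point? How much energy does the whole step release? And how far does each figure shift from one level to another?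

The level is B3LYP-D3(BJ)/def2-SVP in the gas phase, the energies are given in electronic energy and a barrier is counted from the separated molecules, unless something else is named. The saddle point and the minima on both sides were optimised at this level, and each of the other levels is a single point on those structures. The calculation starts me off with a barrier that comes to 7.3 kcal/mol above the separated molecules, in electronic energy at B3LYP-D3(BJ)/def2-SVP in the gas phase. Between the two ends of the step stands a -38.7 kcal/mol reaction energy between the separate, relaxed molecules of the two sides, in electronic energy at B3LYP-D3(BJ)/def2-SVP in the gas phase.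

Now for the single points, beginning with a new functional and a new basis set. This one yields a barrier that comes to 16.6 kcal/mol above the separated molecules, in electronic energy at M06-2X/def2-TZVP//B3LYP-D3(BJ)/def2-SVP in the gas phase. Its figure for the whole step is a -41.8 kcal/mol reaction energy between the separate, relaxed molecules of the two sides, in electronic energy at M06-2X/def2-TZVP//B3LYP-D3(BJ)/def2-SVP in the gas phase. From B3LYP-D3(BJ)/def2-SVP to M06-2X/def2-TZVP//B3LYP-D3(BJ)/def2-SVP the barrier, counted from the separated molecules, rises by 9.3 kcal/mol; both barriers are in electronic energy in the gas phase.

The next level keeps that basis set and swaps the functional. Here I read a barrier that comes to 12.6 kcal/mol above the separated molecules, in electronic energy at ωB97M-V/def2-TZVP//B3LYP-D3(BJ)/def2-SVP in the gas phase. For the whole step it has a -46.5 kcal/mol reaction energy between the separate, relaxed molecules of the two sides, in electronic energy at ωB97M-V/def2-TZVP//B3LYP-D3(BJ)/def2-SVP in the gas phase. From B3LYP-D3(BJ)/def2-SVP to ωB97M-V/def2-TZVP//B3LYP-D3(BJ)/def2-SVP the barrier, counted from the separated molecules, rises by 5.3 kcal/mol; both barriers are in electronic energy in the gas phase.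

The last level swaps both the functional and the basis set. On the same structures it yields a barrier that comes to 13.6 kcal/mol above the separated molecules, in electronic energy at ωB97X-D/6-311+G(d,p)//B3LYP-D3(BJ)/def2-SVP in the gas phase. The whole step comes to a -42.7 kcal/mol reaction energy between the separate, relaxed molecules of the two sides, in electronic energy at ωB97X-D/6-311+G(d,p)//B3LYP-D3(BJ)/def2-SVP in the gas phase. From B3LYP-D3(BJ)/def2-SVP to ωB97X-D/6-311+G(d,p)//B3LYP-D3(BJ)/def2-SVP the barrier, counted from the separated molecules, rises by 6.3 kcal/mol; both barriers are in electronic energy in the gas phase.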